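`O=[C:6]1[CH2:9][C@@H:4](c2cccc(C(F)(F)F)c2)[O:1]1`

Two bonds have to break, C9-C4 and O1-C6. Both belong to the four-membered ring of `O=[C:6]1[CH2:9][C@@H:4](c2cccc(C(F)(F)F)c2)[O:1]1`, whose members are O1, C6, C9 and C4. C6 also carries the carbonyl oxygen, C9 is a methylene carbon, and C4 bears a hydrogen and the benzene ring with its trifluoromethyl group. Two further bonds change in the same step. C9-C6 rises to a double bond, and C4-O1 rises to a double bond. C6 and C9 leave as `C=C=O`, while C4 and O1 leave as the aldehyde group of `O=Cc1cccc(C(F)(F)F)c1`.

The saddle point of this cleavage and the minima on both sides were optimised at B3LYP-D3(BJ)/def2-SVP. Two other levels enter as single points on those geometries: B3LYP-D3(BJ)/def2-TZVP, which differs from the geometry's own level in its basis set, and ωB97M-V/def2-TZVP, which differs from it in both functional and basis set. Three questions are open. Which way does the barrier shift at each of these levels, and by how much? How high is the barrier at each of the three? What does the reaction energy come to at each?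

What follows is electronic energy at B3LYP-D3(BJ)/def2-SVP in the gas phase wherever nothing else is named, with each barrier counted from the reactant at its lowest located minimum. The basis set is the first thing to change. In electronic energy in the gas phase, the change from B3LYP-D3(BJ)/def2-SVP to B3LYP-D3(BJ)/def2-TZVP//B3LYP-D3(BJ)/def2-SVP lowers the barrier, counted from the reactant at its lowest located minimum, by 2.7 kcal/mol. The second single-point level changes the functional as well, and here in electronic energy in the gas phase, the change from B3LYP-D3(BJ)/def2-SVP to ωB97M-V/def2-TZVP//B3LYP-D3(BJ)/def2-SVP raises the barrier, counted from the reactant at its lowest located minimum, by 7.2 kcal/mol.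

How high, then, is the saddle point at each level? On the geometries optimised at B3LYP-D3(BJ)/def2-SVP, the saddle point's and those of the minima on both sides, the barrier in electronic energy above the reactant at its lowest located minimum in the gas phase comes to 46.7 kcal/mol at B3LYP-D3(BJ)/def2-SVP, 44.1 kcal/mol at B3LYP-D3(BJ)/def2-TZVP and 53.9 kcal/mol at ωB97M-V/def2-TZVP.

Now the energy of the whole step, from `O=C1C[C@@H](c2cccc(C(F)(F)F)c2)O1` to `C=C=O` and `O=Cc1cccc(C(F)(F)F)c1`. At the level of the geometries, the calculation arrives at a reaction energy in electronic energy between the separate, relaxed molecules of the two sides at B3LYP-D3(BJ)/def2-SVP in the gas phase that comes to 26.9 kcal/mol. Next comes a reaction energy in electronic energy between the separate, relaxed molecules of the two sides at B3LYP-D3(BJ)/def2-TZVP//B3LYP-D3(BJ)/def2-SVP in the gas phase that comes to 21.5 kcal/mol. Last stands a reaction energy in electronic energy between the separate, relaxed molecules of the two sides at ωB97M-V/def2-TZVP//B3LYP-D3(BJ)/def2-SVP in the gas phase that comes to 28.4 kcal/mol.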